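`C/[N:6]=[N+:7](\C)[N-:2]C(=O)C(F)(F)F.Cl[C:9]#[CH:1]>>C[N:6]1[N:7](C)[N:2](C(=O)C(F)(F)F)[C:9](Cl)=[CH:1]1`

`COC(=O)C[N-:2]/[N+:7](C)=[N:6]/C.Cl[C:9]#[CH:1]>>COC(=O)C[N:2]1[N:7](C)[N:6](C)[CH:1]=[C:9]1Cl`

The pair shown is made of two reactions of a single class: from left to right as drawn, a 1,3-dipolar cycloaddition of an azimine to an alkyne each time.

One change separates the two: the group on N2. The trifluoroacetyl member has a trifluoroacetyl group there, bound through its carbonyl carbon; the (methoxycarbonyl)methyl member has a (methoxycarbonyl)methyl group, bound through a methylene carbon, with the ester carbonyl next along the chain. Left-hand side, both members: two separate molecules. One is an open-chain azimine, the nitrogen chain N6, N7, N2, with a methyl group on N6 and another on N7, a formal plus charge on N7 and a formal minus charge on N2. The other is an alkyne, with chlorine on C9 and hydrogen on C1. Right-hand side, both members: one molecule, a five-membered ring of N2, N7, N6, C1 and C9, carrying no formal charges. Two new bonds form, N6-C1 and N2-C9. The N6-N7 double bond drops to a single bond, and the C1-C9 triple bond drops to a double bond. Note for later: N2 is itself an atom whose bonds change, so the varied group sits directly on a reacting atom, in the open chain on the left and on the ring on the right.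

Only the medium changes; the reaction energies stay electronic and at B3LYP-D3(BJ)/def2-SVP; two reaction energies within 1.0 kcal/mol of each other are too close to call; otherwise the more negative one is named as the lower; one definition serves both members: right-hand side less left-hand side, taken between the separate, relaxed molecules of the two sides; the structures of reactants and products were optimised once, in the gas phase, and both media use them.

The reaction energies in the gas phase are -65.7 kcal/mol (the trifluoroacetyl member) and -59.9 kcal/mol (the (methoxycarbonyl)methyl member): the trifluoroacetyl member is lower in reaction energy by 5.8 kcal/mol.

The trifluoroacetyl member has a reaction energy of -61.1 kcal/mol in a conductor-like polarizable continuum model of toluene, the (methoxycarbonyl)methyl member one of -57.0 kcal/mol, so that the trifluoroacetyl member lies 4.1 kcal/mol lower.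

The difference, the (methoxycarbonyl)methyl member's reaction energy less the trifluoroacetyl member's, is what a formal exchange would cost or give: the (methoxycarbonyl)methyl member's reaction forwards together with the trifluoroacetyl member's backwards.

As the medium changes, the trifluoroacetyl member's reaction energy shifts by +4.6 kcal/mol, the (methoxycarbonyl)methyl member's by +2.9 kcal/mol; the difference was +5.8 kcal/mol and becomes +4.1 kcal/mol: a change of 1.7 kcal/mol.

From 377 reactions of this class 570 pairs were formed and counted: the median shift of a reaction energy is 3.7 kcal/mol in size, the median change of a difference 0.8 kcal/mol; eight in ten differences change by 1.7 kcal/mol or less; 447 pairs can be ranked in the gas phase, and in the conductor-like model of toluene the ranking is unchanged in 423, reversed in none and lost, as too close, in 24; that count includes this pair.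

If a further pair from the class is to be judged, the difference in the gas phase serves as the estimate in the conductor-like model of toluene, to within 1.7 kcal/mol eight times out of ten; of the 447 ranked pairs the ranking survives in 423; the 0.8 kcal/mol of a difference compares with 3.7 kcal/mol for a reaction energy on its own: at least double; the 1.7 kcal/mol reflects how the differences scatter, not how accurate the continuum model is.

The rule, applied to this pair, misses by 1.7 kcal/mol, within the 1.7 kcal/mol allowed; and the trifluoroacetyl member keeps the lower reaction energy from the gas phase to the conductor-like model of toluene.

How often such an estimate holds was counted on some computed cases of the class; for further cases it may hold less often.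

The gas-phase reaction energies are better taken from ωB97M-V/def2-TZVP, which on the same geometries gives -63.2 kcal/mol for the trifluoroacetyl member and -57.8 kcal/mol for the (methoxycarbonyl)methyl member.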